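Of the two new carbon-nitrogen bonds in this step, which is the shorter at the transition state? The reaction as drawn is `c1c(Cl)cc2c(c1)c(NCCn1cc(nn1)-c1ccc(cc1)[C:4]#[CH:2])ccn2.C1CCCCC1[N:6]=[N+:5]=[N-:9]>>c1(Cl)cc2nccc(c2cc1)NCCn1cc(nn1)-c1ccc(-[c:4]2[cH:2][n:6](C3CCCCC3)[n:5][n:9]2)cc1`. Read left to right, the step is a cycloaddition of an azide to a terminal alkyne that gives the 1,4-triazole.

On the left, the substrate ends in a terminal alkyne: C2 bears the hydrogen and C4 bears a benzene ring. At its opposite position that ring carries a triazole, and a two-carbon chain joins this triazole to the amino group on a chlorinated quinoline. In the cyclohexyl azide, N6 bears the cyclohexyl ring, N5 is the central nitrogen and N9 is the terminal one. Two bonds form, C2-N6 and C4-N9, and each joins an end of the alkyne to an end of the azide. In the product a new triazole ring holds C2, C4, N6, N5 and N9, with the cyclohexyl ring on N6 and the benzene ring on C4. Energies and coordinates were taken from OrbMol v2, which is a neural network potential. The potential imitates ωB97M-V/def2-TZVPD. Geometries and energies both include a correction from a small network trained on related steps at the potential's target DFT level.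

What separates each pair of atoms at the saddle point, and does the ring-bearing carbon C4 stand as close to its nitrogen as C2 does to its own? C4-N9 at the transition state, 2.22 Å, is longer than C2-N6, 2.09 Å. In the product the two atom pairs show C2-N6 of length 1.35 Å at the end of the path and a C4-N9 distance of 1.36 Å at the product end of the path.

How much bonding goes with those transition-state distances, and what remains of the triple bond and of the azide's bonds? GFN2-xTB yielded charges and Wiberg bond orders. At the saddle point the computation shows a C2-N6 bond order of 0.27 at the saddle point and a C4-N9 bond order of 0.23. The two alkyne carbons there show a C2-C4 bond order of 2.53. Within the azide, the optimised structure has an N6-N5 bond order of 1.47 and an N5-N9 bond order of 2.10.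

What does reaching this arrangement cost in energy? The scale is gas-phase electronic energy, from the isolated molecules. The calculation finds an activation barrier of 19.9 kcal/mol. And how do the two sides of the step compare? The step as a whole comes with an energy change of -75.7 kcal/mol, between the separated, relaxed molecules of the two sides. The barrier belongs to one initial conformer.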